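I start with the drawing of the methyl member: `C[C:1]#[N+:6][CH2-:7].CCOC(=O)[CH:3]=[C:8](C)C>>CCOC(=O)[C@@H:3]1[C:1](C)=[N:6][CH2:7][C:8]1(C)C`. C1 carries a methyl group and is bonded to N6. N6 is bonded to C7, a methylene end. The other molecule is `CCOC(=O)[CH:3]=[C:8](C)C`. C3 carries the ester group and one hydrogen. C8 carries two methyl groups. The hydrogen member starts from `[CH:1]#[N+:6][CH2-:7]`. There C1 carries a hydrogen in place of the methyl group. That is the one change, and the second molecule stays the same in both.

Now I commit to the bonds. C1-C3 forms. C7-C8 forms. C3-C8 drops to a single bond, and C1-N6 drops from a triple to a double bond. The product `CCOC(=O)[C@@H:3]1[C:1](C)=[N:6][CH2:7][C:8]1(C)C` holds a five-membered ring. The varied group stands on C1 itself, an atom that gains a bond. The ester group stands on C3, the atom at the other end of that new bond.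

What would a chemist make of this from the structures alone? The forecaster reasoned that the methyl group would feed a little electron density into its molecule and speed the reaction slightly. It thought that the same group would also settle the starting molecule and make it less willing to bend toward the ring. The forecaster expected the methyl group on C1 to press against the ester group on C3. The forecaster judged that these two effects should outweigh the electronic gain. It concluded that the hydrogen member would have the lower barrier. It guessed a figure for that gap, since the contact with the ester group would be only partly developed.

Barriers are counted from the separated molecules; unless something else is named they are given in electronic energy, in the gas phase, at ωB97M-V/def2-TZVP//B3LYP-D3(BJ)/def2-SVP. The blind forecast that the hydrogen member would have the lower barrier does not hold: the barrier in electronic energy above the separated molecules at ωB97M-V/def2-TZVP//B3LYP-D3(BJ)/def2-SVP in the gas phase for the methyl member, 4.7 kcal/mol, is lower than that for the hydrogen member, 7.9 kcal/mol. On the size of the gap, the blind forecast of 1.5 kcal/mol for the gap by which the hydrogen member would lie below the other, both barriers taken in electronic energy above the separated molecules at ωB97M-V/def2-TZVP//B3LYP-D3(BJ)/def2-SVP in the gas phase, came out 4.7 kcal/mol too large.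

Now the one change itself, hydrogen to methyl on C1. The barrier in electronic energy above the separated molecules at ωB97M-V/def2-TZVP//B3LYP-D3(BJ)/def2-SVP in the gas phase of the methyl member lies 3.2 kcal/mol below that of the hydrogen member. Beside these stands a second pair of barriers: the barrier in electronic energy above the separated molecules at B3LYP-D3(BJ)/def2-SVP in the gas phase for the methyl member, 1.3 kcal/mol, is lower than that for the hydrogen member, 5.2 kcal/mol.

I turn to the transition states. C1 carries the change. The bond to ask about now is C1-C3. C1-C3 at the transition state of the methyl member, 2.50 Å, is longer than that bond at the transition state of the hydrogen member, 2.46 Å. Then I take C7-C8, the bond at the methylene end. C7-C8 at the transition state of the hydrogen member, 2.37 Å, is shorter than that bond at the transition state of the methyl member, 2.43 Å. Now the two bonds inside each member. C1-C3 at the transition state of the methyl member, 2.50 Å, is longer than C7-C8, 2.43 Å. C1-C3 at the transition state of the hydrogen member, 2.46 Å, is longer than C7-C8, 2.37 Å.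

Bond orders are Wiberg bond orders in the IAO basis, at B3LYP-D3(BJ)/def2-SVP. With that settled, I ask how far the bonds have come. The two members are about the same in the mean share of their change in bond order that the two forming bonds have made and the synchronicity, all at the transition state. The transition state is early in both members.

Then the end of the path. The hydrogen member ends at `CCOC(=O)[C@H]1C=NCC1(C)C`. The reaction energy in electronic energy between the separate, relaxed molecules of the two sides at ωB97M-V/def2-TZVP//B3LYP-D3(BJ)/def2-SVP in the gas phase for the methyl member, -74.8 kcal/mol, is lower than that for the hydrogen member, -72.5 kcal/mol.

Does the C7-C8 distance at the transition state go along with the barrier in this pair?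

In this pair the lower barrier in electronic energy above the separated molecules at ωB97M-V/def2-TZVP//B3LYP-D3(BJ)/def2-SVP in the gas phase goes with the longer C7-C8 distance at the transition state.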